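`c1cc([C:4]([CH:7]=[CH2:6])=[N+:3]=[N-:2])co1`

The question: which bonds change in the step below, and what margin belongs to a further step of its class?

Two groups sit on the diazo carbon C4 of `c1cc([C:4]([CH:7]=[CH2:6])=[N+:3]=[N-:2])co1`: a furan ring, bonded through a carbon that has no bond to the ring oxygen, and a vinyl group, in which C7 bears one hydrogen and the end carbon C6 bears two. C4 is also doubly bonded to N3, which carries a formal positive charge, and N3 is doubly bonded to the terminal N2, which carries a formal negative charge and has no other partner. The product is `c1cc([C:4]2=[CH:7][CH2:6][N:2]=[N:3]2)co1`. The step drawn here, read from left to right, is a 1,5-electrocyclisation of a vinyldiazo compound to a 3H-pyrazole.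

The product holds a new five-membered ring, and the furan ring stands on it as a substituent. C6-N2 forms and closes that ring, joining the end carbon of the vinyl group to the terminal nitrogen. At this new bond, C6 bears two hydrogens and N2 bears none. C6-C7 and C4-N3 each drop to a single bond, and C7-C4 rises to a double bond. No bond breaks. The furan ring stands on C4, which now lies in the new ring between N3 and C7. The formal charges on N3 and N2 are gone on the product side.

The two levels differ in how the energy is computed, not in the structures: the geometries are those of B3LYP-D3(BJ)/def2-SVP; each reaction energy is taken between the reactant and the product, each at its lowest located minimum; electronic energies in the gas phase are used throughout. For this step the calculation gives a reaction energy of -13.8 kcal/mol at M06-2X/def2-TZVP and of -17.1 kcal/mol at ωB97M-V/def2-TZVP; that is a shift of -3.3 kcal/mol. Within the class, over 97 counted steps, the median shift is -3.8 kcal/mol, with eight of ten between -4.5 kcal/mol and -3.5 kcal/mol; among those counted, this step lies over that span. For a further step in this class, take 3.8 kcal/mol off the value at M06-2X/def2-TZVP, and the result estimates that step's reaction energy at ωB97M-V/def2-TZVP, with a margin of 0.7 kcal/mol (how far that span reaches from its median); such a margin covers the move from one level to the other and says nothing of the error left at the second. Worked on this step, -13.8 kcal/mol less 3.8 kcal/mol makes -17.6 kcal/mol; the value computed at ωB97M-V/def2-TZVP is -17.1 kcal/mol; the difference, 0.5 kcal/mol, is inside the margin; since the margin is the span's longer side, a step beyond the end nearer the median can still lie inside it.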